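Let us put the step on the board and read it from left to right: `C[c:9]1[n:8][n:7][cH:2][n:5][n:3]1.C1CC1[C:4]#[CH:10]>>C[C@@:9]12[N:8]=[N:7][C@@H:2]([N:5]=[N:3]1)[C:4](C1CC1)=[CH:10]2`. The forecaster reasoned that a ring with four nitrogens would be strongly electron-poor, and it thought that the methyl group on C9 would donate only mildly. We should name what we are looking at. The step drawn here, read from left to right, is a Diels-Alder reaction of an azine with an alkyne. Partner A is `C[c:9]1[n:8][n:7][cH:2][n:5][n:3]1`, which bears C2, N3, N5, N7, N8 and C9, and partner B is `[CH:10]#[C:4]C1CC1`, which bears C4 and C10.

Let us walk through the drawing slowly. The ring of partner A has six atoms: two carbons, C2 and C9, at opposite corners, with a pair of nitrogens along each side. C9 carries the methyl group and C2 carries a hydrogen. In partner B, C4 carries the cyclopropyl group and C10 is the terminal carbon with its hydrogen. Two bonds form, C9-C10 and C2-C4. On the right of the arrow, C9-N3, C9-N8, N5-C2 and N7-C2 are drawn as single bonds, N3-N5 and N8-N7 as double bonds, and C10-C4 as a double bond.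

Back to the forecaster at the same board. The forecaster thought that the alkyne lacked any conjugating acceptor to activate it. The forecaster judged the cyclopropyl group on C4 a mild donor that should help somewhat. The forecaster reasoned that alkynes are sluggish partners for such a ring, and it guessed a barrier to match. The two new bonds came next in its reasoning. The forecaster reasoned that the cyclopropyl end of the alkyne would push density toward C2, but was probably mistaken in this, since a donor on C4 makes the terminal C10 the more nucleophilic end. It expected C2-C4 to be the shorter of the two forming bonds, and it expected C9-C10 to stay the longer one. The forecaster pictured both forming bonds as still long and both rings as only slightly distorted. It concluded that the transition state would be central.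

Now we leave the expectations on the left of the board and turn to the calculation. The path has a single stage, and its saddle point has a single imaginary frequency of 469i cm-1. That mode stretches both forming bonds. Of the stretching of the two forming bonds in the imaginary mode, C9-C10 makes up 56%, and of the stretching of the two forming bonds in the imaginary mode, C2-C4 makes up 44%.

We take the geometry at the saddle point one bond at a time. The optimised structure has C9-C10 at 2.11 Å at the transition state. The forecast of 2.45 Å for C9-C10 is 0.34 Å longer than the calculated value. Next on the board goes C2-C4 at 2.25 Å. The forecast of 2.20 Å for C2-C4 is 0.05 Å shorter than the calculated value and counts as a hit. The guess that C2-C4 would be the shorter of the two forming bonds does not hold: C9-C10 is the shorter one. For scale, we write beside them C9-C10 at 1.49 Å at the product end of the path and C2-C4 at 1.50 Å.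

Lengths give us one yardstick, and we want a second one for the bonds. By bond order is meant the Wiberg bond order in the IAO basis, by charge the IAO charge, at B3LYP-D3(BJ)/def2-SVP. For the two new bonds we read a bond order of 0.36 for C9-C10 at the transition state and a bond order of 0.28 for C2-C4. Around the old ring we write down a bond order of 1.59 for N3-N5 and a bond order of 1.59 for N8-N7, then a bond order of 1.22 for C9-N3 and a bond order of 1.22 for C9-N8, then a bond order of 1.28 for N5-C2 and a bond order of 1.27 for N7-C2. The alkyne carbons have a bond order of 2.45 for C10-C4. Now we can place these values on the way from one end of the path to the other. C9-C10 stands at 35% of its change in bond order, and C2-C4 stands at 27% of its change in bond order. On average the two forming bonds stand at 31% of their change in bond order. The blind forecast that the transition state would be central does not hold: the transition state is early.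

We come to energies, and what follows is electronic energy at PBE0-D3(BJ)/def2-TZVP on geometries from B3LYP-D3(BJ)/def2-SVP in the gas phase, with each barrier counted from the separated molecules, wherever nothing else is named. Let us begin with the price of the geometry. The electronic distortion energy of partner B at B3LYP-D3(BJ)/def2-SVP in the gas phase, 10.8 kcal/mol, is smaller than that of partner A, 19.4 kcal/mol. The 19.4 kcal/mol of electronic energy to distort partner A, the 10.8 kcal/mol of electronic energy to distort partner B and the electronic interaction energy of -17.2 kcal/mol between them add up to the barrier of 13.0 kcal/mol in electronic energy above the separated molecules at B3LYP-D3(BJ)/def2-SVP in the gas phase.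

What about the frontier orbitals of the separate molecules? Partner A has the HOMO of partner A at -6.5 eV at B3LYP-D3(BJ)/def2-SVP and the LUMO of partner A at -3.0 eV at B3LYP-D3(BJ)/def2-SVP. Partner B has the HOMO of partner B at -6.8 eV at B3LYP-D3(BJ)/def2-SVP and the LUMO of partner B at 0.9 eV at B3LYP-D3(BJ)/def2-SVP. The gap from the HOMO of partner A to the LUMO of partner B at B3LYP-D3(BJ)/def2-SVP, 7.4 eV, is larger than the gap from the HOMO of partner B to the LUMO of partner A at B3LYP-D3(BJ)/def2-SVP, 3.8 eV.

We look at the far end of the path next. The step as a whole comes with a reaction energy of -45.5 kcal/mol at PBE0-D3(BJ)/def2-TZVP//B3LYP-D3(BJ)/def2-SVP in the gas phase, in electronic energy, between the separate, relaxed molecules of the two sides.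

What does a surrounding medium do to the climb? We try two models in each of two media. At B3LYP-D3(BJ)/def2-SVP, in electronic energy, a conductor-like polarizable continuum model of toluene in place of the gas phase moves the barrier, counted from the separated molecules, by 0.2 kcal/mol: the two values count as about the same. At B3LYP-D3(BJ)/def2-SVP, in electronic energy, the SMD (solvation model based on density) continuum model of toluene in place of the gas phase raises the barrier, counted from the separated molecules, by 3.1 kcal/mol. At B3LYP-D3(BJ)/def2-SVP, in electronic energy, a conductor-like polarizable continuum model of acetonitrile in place of the gas phase moves the barrier, counted from the separated molecules, by 0.1 kcal/mol: the two values count as about the same. At B3LYP-D3(BJ)/def2-SVP, in electronic energy, the SMD (solvation model based on density) continuum model of acetonitrile in place of the gas phase raises the barrier, counted from the separated molecules, by 2.3 kcal/mol.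

That leaves the height of the climb itself, and we write it down for each functional in turn. Keeping the structures of the saddle point and of the minima on both sides as B3LYP-D3(BJ)/def2-SVP gave them, the barrier in electronic energy above the separated molecules in the gas phase is 13.0 kcal/mol at B3LYP-D3(BJ)/def2-SVP, 14.8 kcal/mol at M06-2X/6-311+G(d,p), 13.5 kcal/mol at M06-2X/6-31G(d), 19.2 kcal/mol at ωB97X-D/def2-TZVP and 11.9 kcal/mol at PBE0-D3(BJ)/def2-TZVP. The blind forecast of 22.0 kcal/mol for the barrier in electronic energy above the separated molecules at PBE0-D3(BJ)/def2-TZVP//B3LYP-D3(BJ)/def2-SVP in the gas phase lies 10.1 kcal/mol over the calculated value.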